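`C[c:5]1nc[o:9][cH:8]1`

Two bonds are exchanged in this step: C8-H8 breaks and C5-H8 forms. In `C[c:5]1nc[o:9][cH:8]1` the hydrogen H8 stands on C8, the ring carbon next to O9, while C5 carries the methyl group and is bonded to the ring nitrogen. C5 and C8 are neighbours in the five-membered ring, so H8 passes from one carbon to the adjacent one.

What does the hydrogen leave on each side? In `C[C@H:5]1N=C[O+:9]=[C-:8]1` C5 holds four substituents: the methyl group, the former H8, the nitrogen and C8. C8 has no hydrogen left and is drawn with a formal negative charge, and O9 beside it is drawn with a formal positive charge. In the drawn structures C5-C8 drops to a single bond and C8-O9 rises to a double bond.

Which atoms take part at the saddle point? H8 is bound to C8 at the start and to C5 at the end, and these two carbons are bonded to each other. At the saddle point the reacting atoms C5, H8 and C8 form a ring of three atoms.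

How are the energies of this step counted? The saddle point and the minima on both sides of it were optimised at B3LYP-D3(BJ)/def2-SVP in the gas phase, and every other level is a single point on those geometries. For all that comes next, barriers are counted from the minimum at the reactant end of the path; unless something else is named they are given in electronic energy, in the gas phase, at B3LYP-D3(BJ)/def2-SVP.

How far does the barrier move when the level is changed while the geometries stay as they are? Which way does each change go? The levels are taken in this order: the geometry's own, the same one with its dispersion term left out, then the two levels with the triple-zeta basis set.

What does the dispersion term do here? The calculation gives a plain answer: at B3LYP-D3(BJ)/def2-SVP, in electronic energy, the D3(BJ) dispersion term moves the barrier, counted from the minimum at the reactant end of the path, by 0.1 kcal/mol, which counts as about the same.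

What comes of the step to the next level? The calculation finds that in electronic energy in the gas phase, the change from B3LYP-D3(BJ)/def2-SVP to M06-2X/def2-TZVP//B3LYP-D3(BJ)/def2-SVP lowers the barrier, counted from the minimum at the reactant end of the path, by 2.8 kcal/mol.

And of the step to the remaining level? Here in electronic energy in the gas phase, the change from B3LYP-D3(BJ)/def2-SVP to ωB97M-V/def2-TZVP//B3LYP-D3(BJ)/def2-SVP lowers the barrier, counted from the minimum at the reactant end of the path, by 5.0 kcal/mol.

How high, then, is the barrier itself at each of the four levels? According to the calculation, with the saddle point and the minima on both sides kept as optimised at B3LYP-D3(BJ)/def2-SVP, the barrier in electronic energy above the minimum at the reactant end of the path in the gas phase comes to 70.2 kcal/mol at B3LYP-D3(BJ)/def2-SVP, 70.4 kcal/mol at B3LYP/def2-SVP, 67.4 kcal/mol at M06-2X/def2-TZVP and 65.3 kcal/mol at ωB97M-V/def2-TZVP.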